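`Fc1c(F)c(F)c(/[CH:5]=[CH:9]/[CH2:3][SiH3:2])c(F)c1F>>Fc1c(F)c(F)c([C@H:5]([CH:9]=[CH2:3])[SiH3:2])c(F)c1F`

`FC(F)(F)c1ccc(/[CH:5]=[CH:9]/[CH2:3][SiH3:2])cc1>>FC(F)(F)c1ccc([C@@H:5]([CH:9]=[CH2:3])[SiH3:2])cc1`

The two reactions drawn here belong to one class: read from left to right, each is a 1,3-silyl shift of an allylsilane.

What stays the same in both reactions is the three-carbon chain and the silyl group on it. In each reactant, for the pentafluorophenyl member and the 4-(trifluoromethyl)phenyl member alike, the methylene carbon C3 carries Si2, a silicon atom with three hydrogens. C3 is joined to C9, and C9 is double-bonded to C5, which bears an aryl ring and one hydrogen. In both reactions the Si2-C5 bond forms and the Si2-C3 bond breaks, so the silyl group passes from one end of the chain to the other. C3-C9 rises to a double bond, and C9-C5 drops to a single bond. The one group that is changed is the aryl ring, and it sits directly on C5, an atom of the new Si2-C5 bond. In the pentafluorophenyl member, all five open ring positions carry fluorine. In the 4-(trifluoromethyl)phenyl member, the ring carries four hydrogens and a trifluoromethyl group on the ring carbon para to the one attached to C5. Each product has C5 bonded to the aryl ring, Si2, one hydrogen and C9, four different groups on one carbon. C9 and C3 form a terminal vinyl group.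

Both media use one set of geometries, optimised in the gas phase; at 1.0 kcal/mol or less a gap counts as too close to call; the two barriers have the same kind of zero: the reactant at its lowest located minimum; all barriers here are electronic energies from one level, B3LYP-D3(BJ)/def2-SVP. In the gas phase, the pentafluorophenyl member has a barrier of 46.4 kcal/mol and the 4-(trifluoromethyl)phenyl member one of 47.5 kcal/mol, a gap of 1.1 kcal/mol with the pentafluorophenyl member as the lower. In a conductor-like polarizable continuum model of acetonitrile the barrier is 45.9 kcal/mol for the pentafluorophenyl member and 46.4 kcal/mol for the 4-(trifluoromethyl)phenyl member; at 0.5 kcal/mol apart the two are too close to call. Set against the gas phase, the conductor-like model of acetonitrile moves the pentafluorophenyl member's barrier by -0.5 kcal/mol and the 4-(trifluoromethyl)phenyl member's by -1.1 kcal/mol; the gap, the 4-(trifluoromethyl)phenyl member's barrier less the pentafluorophenyl member's, goes from +1.1 kcal/mol to +0.5 kcal/mol: a move of 0.6 kcal/mol. For the 257 pairs counted in this class, which 198 reactions make up, a gap moves by 0.3 kcal/mol in the median where a barrier moves by 1.1 kcal/mol (sizes alone), and by 0.9 kcal/mol or less in eight pairs of ten; among the 166 pairs with a called gap in the gas phase the order is the same in the conductor-like model of acetonitrile for 160, the other way round for none and too close to call for 6; this pair is among those counted. With a further pair of the class in view, the estimate of the gap in the conductor-like model of acetonitrile is the gap in the gas phase, to within 0.9 kcal/mol in eight cases of ten; the barriers themselves move at least twice as far: 1.1 kcal/mol in the median against 0.3 kcal/mol; these numbers are on the change of medium alone, not on how true the continuum model is. The gap of this pair moves by 0.6 kcal/mol, which lies within the 0.9 kcal/mol that covers eight cases of ten; the order of the two is called in the gas phase and too close to call in the conductor-like model of acetonitrile.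

How often such an estimate holds was counted on some computed cases of the class; for further cases it may hold less often.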